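Two molecules meet here, and what sits on their reacting atoms can be read straight from the drawing. In `C=C/[CH:2]=[N+:5](/C)[CH2-:8]` C2 carries a vinyl group and a double bond to N5. N5 carries a methyl group and the formal positive charge, and C8 at the other end is a bare methylene with the formal negative charge. The two ends of this partner are therefore unlike: one bears a substituent, the other bears only hydrogen. In `COC[C:7]#[CH:6]` the triple bond C6-C7 has the same lopsided look: C7 carries the methoxymethyl group and C6 carries only hydrogen.

Each end of the first molecule must bond to one carbon of the triple bond, and the two can be paired in two ways. Two new bonds form on either path. On the path called substituted carbon at unsubstituted carbon, the new bonds are C2-C6 and C8-C7, as drawn in `C=C/[CH:2]=[N+:5](/C)[CH2-:8].COC[C:7]#[CH:6]>>C=C[C@@H:2]1[N:5](C)[CH2:8][C:7](COC)=[CH:6]1`. Here the vinyl group and the methoxymethyl group end up on ring carbons with C6 between them, in `C=C[C@H:2]1[CH:6]=[C:7](COC)[CH2:8][N:5]1C`. On the path called substituted carbon at substituted carbon, the new bonds are C2-C7 and C8-C6, as drawn in `C=C/[CH:2]=[N+:5](/C)[CH2-:8].COC[C:7]#[CH:6]>>C=C[C@@H:2]1[N:5](C)[CH2:8][CH:6]=[C:7]1COC`. Here the vinyl group and the methoxymethyl group stand on adjacent ring carbons, in `C=C[C@H:2]1[C:7](COC)=[CH:6][CH2:8][N:5]1C`. Both products hold a ring of five atoms: C2, N5, C8, C6 and C7. In both, C2-N5 drops to a single bond and the triple bond C6-C7 ends as a double bond.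

From the structures alone the forecaster reasoned that neither partner carried a strongly polarizing group. It thought that the fork would depend on how the two substituents meet at the transition state. The forecaster argued that bonding C2 to C7 would force the methoxymethyl arm to lean away from the vinyl group. It reasoned that bonding C2 to C6 would keep the substituted ends of both partners apart. The forecaster expected that the substituted carbon at unsubstituted carbon path would have the lower barrier.

What follows is electronic energy at ωB97M-V/def2-TZVP on geometries from B3LYP-D3(BJ)/def2-SVP in the gas phase, with each barrier counted from the separated molecules, wherever nothing else is named. The blind forecast that the substituted carbon at unsubstituted carbon path would have the lower barrier does not hold: the barrier in electronic energy above the separated molecules at ωB97M-V/def2-TZVP//B3LYP-D3(BJ)/def2-SVP in the gas phase on the substituted carbon at substituted carbon path, -1.0 kcal/mol, and that on the substituted carbon at unsubstituted carbon path, -0.2 kcal/mol, are about the same. Put as a gap, the barrier in electronic energy above the separated molecules at ωB97M-V/def2-TZVP//B3LYP-D3(BJ)/def2-SVP in the gas phase of the substituted carbon at unsubstituted carbon path and that of the substituted carbon at substituted carbon path lie 0.8 kcal/mol apart, which counts as about the same. The substituted carbon at substituted carbon path and the substituted carbon at unsubstituted carbon path lie too close to name a winner. Computed over the whole reaction, the reaction energy in electronic energy between the separate, relaxed molecules of the two sides at ωB97M-V/def2-TZVP//B3LYP-D3(BJ)/def2-SVP in the gas phase on the substituted carbon at substituted carbon path, -83.5 kcal/mol, and that on the substituted carbon at unsubstituted carbon path, -83.3 kcal/mol, are about the same.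

The transition states come next. At each of them the reacting atoms form a ring of five atoms, and the two paths can be compared bond by bond and atom by atom. By bond order is meant the Wiberg bond order in the IAO basis, by charge the IAO charge, at B3LYP-D3(BJ)/def2-SVP. In the calculation, the transition state is early in both paths. For the quantities that the paths share, the two paths are about the same in the mean share of their change in bond order that the two forming bonds have made, the charge on C2 and the charge on C8, all at the transition state.

The next question is how evenly each path forms its two new bonds. On that question, the synchronicity at the transition state of the substituted carbon at substituted carbon path, 0.75, is smaller than that at the transition state of the substituted carbon at unsubstituted carbon path, 0.92. Bond by bond, at the transition state of the substituted carbon at unsubstituted carbon path, C8-C7 and C2-C6 are about equally far along.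

The two carbons of the triple bond remain to be read. The optimised structures give them -0.09 e on C7 at the transition state of the substituted carbon at substituted carbon path and -0.25 e on C6. The same two carbons show -0.09 e on C7 at the transition state of the substituted carbon at unsubstituted carbon path and -0.26 e on C6.

One more pair of barriers remains. The barrier in electronic energy above the separated molecules at B3LYP-D3(BJ)/def2-SVP in the gas phase on the substituted carbon at substituted carbon path, -3.3 kcal/mol, is lower than that on the substituted carbon at unsubstituted carbon path, -1.9 kcal/mol.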